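`O=[C:1]=[CH:9]Cl.Fc1cc(F)cc([CH:6]=[O:5])c1`

Two bonds have to be made in this step: C9-C6 forms, joining the two molecules through carbon, and C1-O5 forms, joining them through oxygen. In the same step, C9-C1 drops to a single bond and C6-O5 drops to a single bond. The whole change is written `O=[C:1]=[CH:9]Cl.Fc1cc(F)cc([CH:6]=[O:5])c1>>O=[C:1]1[C@H:9](Cl)[C@@H:6](c2cc(F)cc(F)c2)[O:5]1`. One molecule is chloroketene, `O=[C:1]=[CH:9]Cl`. Its central carbon C1 carries a terminal oxygen through a double bond and is doubly bonded to C9 on the other side, so C1 bears no hydrogen. C9 bears one chlorine and one hydrogen. The other molecule is an aromatic aldehyde, `Fc1cc(F)cc([CH:6]=[O:5])c1`. C6 is its carbonyl carbon and O5 its carbonyl oxygen, and C6 carries one hydrogen and a benzene ring. That ring bears two fluorine atoms, both meta to the carbon attached to C6; its two ortho positions and its para position carry hydrogen. The product is `O=[C:1]1[C@H:9](Cl)[C@@H:6](c2cc(F)cc(F)c2)[O:5]1`. It contains a four-membered ring of three carbons and one oxygen. Going round this ring, C1 is bonded to C9, C9 to C6, C6 to O5, and O5 back to C1. The terminal oxygen of the chloroketene stays on C1 as a carbonyl oxygen outside the ring. The chlorine and the hydrogen of C9 stay on C9, now a ring carbon next to that carbonyl carbon. The hydrogen and the difluorophenyl ring stay on C6, now the ring carbon bonded to O5, and the two fluorine atoms keep their meta positions. The chlorine and the difluorophenyl ring thus stand on neighbouring ring carbons, and the product is drawn with a defined configuration at both C9 and C6. As drawn, this reaction is a [2+2] cycloaddition of a ketene with a carbonyl compound to a beta-lactone; a card of that class is counted over 40 such reactions that we have computed ourselves, each with a path that joins its two ends; all of them pair a monosubstituted ketene with an aromatic aldehyde. A barrier counts from the separated molecules; all energies are electronic, at ωB97M-V/def2-TZVP//B3LYP-D3(BJ)/def2-SVP in the gas phase. The card's barriers have a median of 19.0 kcal/mol; eight of ten lie between 12.4 kcal/mol and 24.0 kcal/mol. How far such an estimate carries, the members show: left out in turn and given the median of the others, they are missed by 3.7 kcal/mol on the mean; for 30% of them the estimate lies within two kcal/mol. This reaction's own estimate, made without it, is 19.1 kcal/mol. The calculation gives a barrier of 16.6 kcal/mol. This barrier lies inside the span in which eight of ten of the card's barriers lie. At 2.5 kcal/mol too high, the estimate's miss is smaller than the card's mean error of 3.7 kcal/mol. At the saddle point, C9-C6: between 2.45 Å and 2.60 Å in eight of ten of the card's reactions, 2.54 Å by the card's estimate, 2.58 Å in the calculation; C1-O5: between 1.62 Å and 1.78 Å in eight of ten of the card's reactions, 1.70 Å by the card's estimate, 1.65 Å in the calculation. By how far its bonds have changed, this is an early transition state.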